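Read the reaction as drawn, `C[C:9]#[N+:8][O-:1].c1csc([CH:6]=[O:5])c1>>C[C:9]1=[N:8][O:1][C@H:6](c2cccs2)[O:5]1`, and ask which bonds have to be made and which have to give way. Two bonds form: C9-O5 and O1-C6. Where do they come from? On the left, C9 carries the methyl group, N8 has the positive formal charge and O1 the negative one. In the second molecule, C6 is the aldehyde carbon, it bears the thiophene ring, and O5 is its oxygen. So C9 takes O5 and O1 takes C6. What gives way? O5-C6 drops to a single bond, and C9-N8 is drawn triple on the left and double on the right.

As drawn, from left to right, this step is a 1,3-dipolar cycloaddition of a nitrile oxide to a carbonyl group.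

At the saddle point the reacting atoms C9, N8, O1, C6 and O5 form a ring of five atoms. That saddle point and the minima on both sides were optimised at B3LYP-D3(BJ)/def2-SVP. Every other level you meet today is a single point on those geometries. That leaves you two questions. How high is the barrier, and how far does the number differ from level to level?

Here the level is B3LYP-D3(BJ)/def2-SVP in the gas phase, energies are told in electronic energy and a barrier is measured from the separated molecules, save where something else is named.

How high, then? The calculation gives an 11.2 kcal/mol barrier at B3LYP-D3(BJ)/def2-SVP in the gas phase, in electronic energy, above the separated molecules. And between the two sides of the arrow? There you have a reaction energy of -27.5 kcal/mol at B3LYP-D3(BJ)/def2-SVP in the gas phase, in electronic energy, between the separate, relaxed molecules of the two sides.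

Now hold the geometries still and take the levels one name at a time. Begin with the name that opens the same way, B3LYP/6-31G(d). For the saddle point you get a 15.4 kcal/mol barrier at B3LYP/6-31G(d)//B3LYP-D3(BJ)/def2-SVP in the gas phase, in electronic energy, above the separated molecules. For the two sides of the arrow you get a reaction energy of -26.7 kcal/mol at B3LYP/6-31G(d)//B3LYP-D3(BJ)/def2-SVP in the gas phase, in electronic energy, between the separate, relaxed molecules of the two sides. What is the shift? With B3LYP-D3(BJ)/def2-SVP as the reference, B3LYP/6-31G(d)//B3LYP-D3(BJ)/def2-SVP gives a barrier, counted from the separated molecules, that is 4.2 kcal/mol higher, in electronic energy in the gas phase.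

Next comes a pair, one functional with two basis sets: PBE0-D3(BJ)/def2-SVP, then PBE0-D3(BJ)/def2-TZVP. Take the pair in that order. The saddle point now stands at an 11.5 kcal/mol barrier at PBE0-D3(BJ)/def2-SVP//B3LYP-D3(BJ)/def2-SVP in the gas phase, in electronic energy, above the separated molecules. The two sides are separated by a reaction energy of -33.3 kcal/mol at PBE0-D3(BJ)/def2-SVP//B3LYP-D3(BJ)/def2-SVP in the gas phase, in electronic energy, between the separate, relaxed molecules of the two sides. And the shift? With B3LYP-D3(BJ)/def2-SVP as the reference, PBE0-D3(BJ)/def2-SVP//B3LYP-D3(BJ)/def2-SVP moves the barrier, counted from the separated molecules, by no more than 0.3 kcal/mol, in electronic energy in the gas phase: the two values count as about the same.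

Keep the name and go on to the second basis set. Here you read a 13.1 kcal/mol barrier at PBE0-D3(BJ)/def2-TZVP//B3LYP-D3(BJ)/def2-SVP in the gas phase, in electronic energy, above the separated molecules. Beside it stands a reaction energy of -32.4 kcal/mol at PBE0-D3(BJ)/def2-TZVP//B3LYP-D3(BJ)/def2-SVP in the gas phase, in electronic energy, between the separate, relaxed molecules of the two sides. With B3LYP-D3(BJ)/def2-SVP as the reference, PBE0-D3(BJ)/def2-TZVP//B3LYP-D3(BJ)/def2-SVP gives a barrier, counted from the separated molecules, that is 1.9 kcal/mol higher, in electronic energy in the gas phase.

One level remains, ωB97X-D/def2-SVP. The calculation there arrives at a 14.5 kcal/mol barrier at ωB97X-D/def2-SVP//B3LYP-D3(BJ)/def2-SVP in the gas phase, in electronic energy, above the separated molecules. Across the arrow you find a reaction energy of -33.0 kcal/mol at ωB97X-D/def2-SVP//B3LYP-D3(BJ)/def2-SVP in the gas phase, in electronic energy, between the separate, relaxed molecules of the two sides. And its shift? With B3LYP-D3(BJ)/def2-SVP as the reference, ωB97X-D/def2-SVP//B3LYP-D3(BJ)/def2-SVP gives a barrier, counted from the separated molecules, that is 3.3 kcal/mol higher, in electronic energy in the gas phase.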